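`CC(C)(C1CC1)[C:1]#[CH:8].C[BH:5]C>>CC(C)(C1CC1)/[CH:1]=[CH:8]/[B:5](C)C`

`CC(C)(c1ccco1)[C:1]#[CH:8].C[BH:5]C>>CC(C)(c1ccco1)/[CH:1]=[CH:8]/[B:5](C)C`

One class holds both reactions shown: taken from left to right as drawn, either one is a hydroboration of an alkyne by a free monomeric borane, boron and hydrogen adding to one side over four centres.

Same in both: the left-hand side holds a terminal alkyne and a borane. The alkyne's triple bond runs between C1 and C8, with C8 the end carbon and C1 attached to a quaternary carbon. The borane is B5 carrying two methyl groups and H5. The right-hand side holds one molecule, an alkenyl borane, with a double bond between C1 and C8. Two bonds are new there, C8-B5 and C1-H5, and one is gone, B5-H5. Boron now stands on the end carbon C8, and the former H5 stands on C1.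

The one changed group is the ring on the quaternary carbon. In the cyclopropyl member it is a three-membered ring of carbons. In the 2-furyl member it is a five-membered furan ring, bonded through the ring carbon next to the oxygen. Note for later: one carbon lies between the ring and C1, on both sides of each reaction. The ring stands on no atom whose bonds change, but on a neighbour of one.

Structures are not part of the comparison: reactants and products are the gas-phase ones in both media; either member's reaction energy is a difference between the separate, relaxed molecules of the two sides: right-hand side less left-hand side; the reaction energies compared are electronic ones, from the single level B3LYP-D3(BJ)/def2-SVP; a difference of 1.0 kcal/mol or less is too close to call; above that, the lower reaction energy is the more negative or less positive one.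

In the gas phase the cyclopropyl member shows a reaction energy of -53.0 kcal/mol, the 2-furyl member one of -54.9 kcal/mol; the two differ by 1.9 kcal/mol, with the 2-furyl member the lower.

Taken in a conductor-like polarizable continuum model of acetonitrile, the reaction energy is -51.2 kcal/mol in the cyclopropyl member's case and -53.6 kcal/mol in the 2-furyl member's; the difference comes to 2.4 kcal/mol, and the lower value belongs to the 2-furyl member.

On paper, the 2-furyl member's reaction forwards and the cyclopropyl member's backwards add up to an exchange, whose energy is the 2-furyl member's reaction energy less the cyclopropyl member's.

The step from the gas phase to the conductor-like model of acetonitrile changes the reaction energy of the cyclopropyl member by +1.8 kcal/mol and that of the 2-furyl member by +1.3 kcal/mol; the difference reads -1.9 kcal/mol in the gas phase and -2.4 kcal/mol in the conductor-like model of acetonitrile and so changes by 0.5 kcal/mol.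

For 75 pairs from 50 reactions of the class, a pair's difference changes by a median of 0.2 kcal/mol, against 2.0 kcal/mol for a reaction energy alone, both as sizes; in eight pairs out of ten the change is 0.5 kcal/mol or less; ranking is possible in the gas phase for 50 pairs: in the conductor-like model of acetonitrile the ranking comes out the same in 48, opposite in none, too close to call in 2; this pair was itself counted.

If the pair is a new one of this class, the difference in the gas phase is kept as the estimate in the conductor-like model of acetonitrile, with 0.5 kcal/mol either way covering eight cases out of ten; the ranking is kept in 48 of 50 ranked pairs; for a single reaction energy the median shift is 2.0 kcal/mol, two times the difference's 0.2 kcal/mol or more; what is measured is the change of medium, not the error of the continuum model.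

Carried over unchanged, this pair's difference would be off by 0.5 kcal/mol, within the 0.5 kcal/mol allowed; in the gas phase as in the conductor-like model of acetonitrile, the lower reaction energy belongs to the 2-furyl member.

How often such an estimate holds was counted on some computed cases of the class; for further cases it may hold less often.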